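Read from the drawing, the reaction is `CN(C)C(=O)[C@@]1(C)C[C@H:5]2[N:8]=[N:9][C@@H:6]1[CH:4]=[N:7]2>>CN(C)C(=O)[C@@]1(C)C[CH:5]=[N:7][CH:4]=[CH:6]1.[N:9]#[N:8]`: in the bicyclic reactant, the bridgehead carbons C5 and C6 each carry one hydrogen, C5 has a methylene group as its neighbour, and C6 has as its neighbour a quaternary carbon bearing a methyl group and the dimethylamide group. As drawn, from left to right, this step is a retro-Diels-Alder loss of dinitrogen from the bicyclic adduct of an azine and an alkene. Three two-atom bridges join C5 to C6: N8 and N9, double-bonded to each other; N7 and C4, likewise double-bonded, with N7 on C5 and C4 on C6; and the methylene group with the quaternary carbon. Two bonds break, C6-N9 and N8-C5, and the nitrogen pair leaves as dinitrogen, `[N:9]#[N:8]`, in which N9-N8 is a triple bond. C6-C4 rises to a double bond, C5-N7 rises to a double bond, and N7-C4 drops to a single bond. The other product is `CN(C)C(=O)[C@]1(C)[CH:6]=[CH:4][N:7]=[CH:5]C1`, a monocyclic six-membered ring with N7 as its one nitrogen, in which C5 now bears its hydrogen, the methylene group and the double bond to N7, and C6 bears its hydrogen, the quaternary carbon and the double bond to C4. Both barriers are electronic energies in the gas phase, counted from the reactant at its lowest located minimum, on geometries from B3LYP-D3(BJ)/def2-SVP. This step's barrier reads 8.1 kcal/mol at B3LYP-D3(BJ)/def2-SVP and 12.2 kcal/mol at ωB97M-V/def2-TZVP, a move by +4.1 kcal/mol. Among the 376 steps of its class computed alike the median move is +3.3 kcal/mol; between +2.8 kcal/mol and +3.8 kcal/mol lie eight of ten: this step lies over the upper end of that span. A next step of this class computed alike: its barrier at B3LYP-D3(BJ)/def2-SVP plus the class's median, give or take 0.5 kcal/mol, is what to expect at ωB97M-V/def2-TZVP: it held in eight of ten or more of these steps. This step's own barriers, 8.1 kcal/mol at B3LYP-D3(BJ)/def2-SVP and 12.2 kcal/mol at ωB97M-V/def2-TZVP, differ by 4.1 kcal/mol; adding the median gives 11.4 kcal/mol and leaves 0.8 kcal/mol: outside the allowance. The 376 steps counted include this step.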